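In `C[Si](C)(C)[c:3]1nc[cH:2][n:4][n:7]1.Br[C:1]#[CH:5]>>C[Si](C)(C)[c:3]1nc[cH:2][cH:5][c:1]1Br.[N:4]#[N:7]`, the bonds to be made are C3-C1 and C2-C5, and the bonds to be broken are C3-N7 and N4-C2.

As drawn, from left to right, this step is a Diels-Alder reaction of a triazine or pyridazine with an alkyne in which dinitrogen leaves in the same kinetic step.

From the saddle point the path followed at this level leads down to the aromatic ring and dinitrogen and passes the bicyclic adduct's geometry without stopping at a minimum.

What does the triazine bring to the step? It is a six-membered ring with three nitrogen atoms. N4 and N7 stand next to each other in the ring, with C3 bonded to N7 and C2 bonded to N4.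

What sits at its reacting atoms? C3 bears a trimethylsilyl group and has the third ring nitrogen as its other ring neighbour. C2 bears a hydrogen and has a ring carbon as its other ring neighbour.

What does the alkyne bring? It is bromoacetylene, with a bromine on C1 and a hydrogen on C5.

What is new in the products? C1 and C5 now stand in the ring where N4 and N7 stood, and the ring is a pyridine. The bromine on C1 sits next to the trimethylsilyl group on C3. N4 and N7 are now a separate molecule of dinitrogen.

Barriers from the separated molecules, in electronic energy, in the gas phase, on geometries optimised at B3LYP-D3(BJ)/def2-SVP.

20.2 kcal/mol at B3LYP-D3(BJ)/def2-SVP, 25.7 kcal/mol at ωB97M-V/def2-TZVP: this step's barrier moves by +5.5 kcal/mol between the two.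

In its class the 296 steps computed alike have a median move of +4.1 kcal/mol; the middle eight tenths reach from +3.0 kcal/mol to +6.4 kcal/mol: this step lies inside that span.

On a next step computed alike the B3LYP-D3(BJ)/def2-SVP barrier and the class's median together estimate the barrier that ωB97M-V/def2-TZVP would give, allowance 2.3 kcal/mol: eight of ten or more of the counted steps lay inside.

Before anything is added, this step's two barriers stand 5.5 kcal/mol apart; the median puts the sum at 24.3 kcal/mol, a distance of 1.4 kcal/mol: within the allowance.

None of the 296 steps counted is this step.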